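`CO[C:1]([O:3][C@H:8](C#N)[CH:6]=[CH2:9])=[CH2:2]`

Two bonds carry this step: C2-C9 forms, and O3-C8 breaks. Around them the other four bonds change their order. C1-O3 rises to a double bond and becomes the carbonyl of a methyl ester, C8-C6 rises to a double bond next to the cyano group, C2-C1 drops to a single bond, and C6-C9 drops to a single bond. The starting material is `CO[C:1]([O:3][C@H:8](C#N)[CH:6]=[CH2:9])=[CH2:2]`. In it the oxygen O3 links two pieces: on one side C1, which bears a methoxy group and the methylene end C2, on the other side C8, which bears the cyano group and the vinyl group made of C6 and C9. The product is `CO[C:1](=[O:3])[CH2:2][CH2:9]/[CH:6]=[CH:8]/C#N`, an open chain with the ester at one end and the nitrile at the other.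

At the saddle point the reacting atoms C1, C2, C9, C6, C8 and O3 form a ring of six atoms, and the calculation finds it in a boat shape. The saddle point and the minima on both sides were optimised at B3LYP-D3(BJ)/def2-SVP in the gas phase. Every other level named below is a single point on those geometries.

As someone who only wants to read a barrier out of a paper, I have three questions. How high is the barrier at the level of the geometries? What does each of the other levels give for the same saddle point? And what do they give for the reaction energy?

The convention comes before the numbers: energies are given in electronic energy at B3LYP-D3(BJ)/def2-SVP in the gas phase, unless something else is named, and a barrier is counted from the reactant at its lowest located minimum.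

For the climb from reactant to saddle point, on the geometries optimised at B3LYP-D3(BJ)/def2-SVP, the saddle point's and those of the minima on both sides, the barrier in electronic energy above the reactant at its lowest located minimum in the gas phase comes to 17.5 kcal/mol at B3LYP-D3(BJ)/def2-SVP, 15.5 kcal/mol at B3LYP-D3(BJ)/6-31G(d), 16.3 kcal/mol at B3LYP-D3(BJ)/def2-TZVP, 25.3 kcal/mol at M06-2X/def2-TZVP and 23.4 kcal/mol at ωB97X-D/def2-TZVP.

Now the reaction energies. The level of the geometries gives a reaction energy of -44.3 kcal/mol in electronic energy between the separate, relaxed molecules of the two sides at B3LYP-D3(BJ)/def2-SVP in the gas phase. Next comes a reaction energy of -46.0 kcal/mol in electronic energy between the separate, relaxed molecules of the two sides at B3LYP-D3(BJ)/6-31G(d)//B3LYP-D3(BJ)/def2-SVP in the gas phase. Then there is a reaction energy of -44.1 kcal/mol in electronic energy between the separate, relaxed molecules of the two sides at B3LYP-D3(BJ)/def2-TZVP//B3LYP-D3(BJ)/def2-SVP in the gas phase. The fourth level yields a reaction energy of -41.3 kcal/mol in electronic energy between the separate, relaxed molecules of the two sides at M06-2X/def2-TZVP//B3LYP-D3(BJ)/def2-SVP in the gas phase. The fifth has a reaction energy of -45.3 kcal/mol in electronic energy between the separate, relaxed molecules of the two sides at ωB97X-D/def2-TZVP//B3LYP-D3(BJ)/def2-SVP in the gas phase.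

What remains are the shifts of the barrier against the level of the geometries, in the same order of levels. Going from B3LYP-D3(BJ)/def2-SVP to B3LYP-D3(BJ)/6-31G(d)//B3LYP-D3(BJ)/def2-SVP, in electronic energy in the gas phase, lowers the barrier, counted from the reactant at its lowest located minimum, by 2.1 kcal/mol. Going from B3LYP-D3(BJ)/def2-SVP to B3LYP-D3(BJ)/def2-TZVP//B3LYP-D3(BJ)/def2-SVP, in electronic energy in the gas phase, lowers the barrier, counted from the reactant at its lowest located minimum, by 1.2 kcal/mol. Going from B3LYP-D3(BJ)/def2-SVP to M06-2X/def2-TZVP//B3LYP-D3(BJ)/def2-SVP, in electronic energy in the gas phase, raises the barrier, counted from the reactant at its lowest located minimum, by 7.8 kcal/mol. Going from B3LYP-D3(BJ)/def2-SVP to ωB97X-D/def2-TZVP//B3LYP-D3(BJ)/def2-SVP, in electronic energy in the gas phase, raises the barrier, counted from the reactant at its lowest located minimum, by 5.8 kcal/mol.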